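What has to happen to the bonds in this step: `C/[N:3]=[C:1](C1CC1)/[CH:9]=[C:6](/C)[O:5][C:2](C)=O>>C[N:3](/[C:1](C1CC1)=[CH:9]\[C:6](C)=[O:5])[C:2](C)=O`?

N3-C2 has to form and O5-C2 has to break. The step drawn here, read from left to right, is a 1,5-shift of an acyl group from oxygen to nitrogen.

Start with the reactant, a single molecule with no formal charge. N3 is an imine nitrogen: it bears a methyl group and is double-bonded to C1. C1 carries a cyclopropyl group and is joined to C9, a carbon with one hydrogen. C9 is double-bonded to C6, and C6 bears a methyl group and O5. O5 links C6 to C2, the carbonyl carbon of an acetyl group, and this makes the oxygen end of the molecule an enol ester.

Now read the product. N3 is an amide nitrogen with three carbon neighbours: its methyl group, C1 and C2. N3-C1 drops to a single bond, and C1-C9 rises to a double bond. C9-C6 drops to a single bond, and C6-O5 rises to a double bond. C6 is the carbonyl carbon of a methyl ketone, and C1 is a vinyl carbon attached to N3, which gives the product an enamide unit.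

The structures are the gas-phase ones throughout, and a solvent model is laid on them in single-point calculations; the level is B3LYP-D3(BJ)/def2-SVP throughout, and the kind of energy is electronic; barriers are heights above the reactant at its lowest located minimum. This step has a barrier of 4.9 kcal/mol in the gas phase and one of 1.5 kcal/mol in a conductor-like polarizable continuum model of acetonitrile; the shift with the change of medium is -3.4 kcal/mol. In the class as counted, 155 steps, the barrier shifts by a median of -1.8 kcal/mol, in eight of ten steps by -2.9 kcal/mol to -0.5 kcal/mol; this step belongs to those counted and lies below that span. Turning to a further step of this class, the barrier in the conductor-like model of acetonitrile is estimated as the one in the gas phase less 1.8 kcal/mol, plus or minus 1.3 kcal/mol, the span's greatest distance from the median; the margin tells how well the one medium's barrier can stand in for the other's, nothing on the continuum model's accuracy; more than half of the median shift is margin here (1.3 kcal/mol of 1.8 kcal/mol): the direction carries to a further step, the size much less so. On the present step 4.9 kcal/mol less 1.8 kcal/mol comes out at 3.1 kcal/mol, while the conductor-like model of acetonitrile gives 1.5 kcal/mol; the gap, 1.6 kcal/mol, lies outside the margin; had nothing been taken off, 3.4 kcal/mol would lie between the two.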